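`CC(=O)Oc1ccc([C:4]#[N+:7][S-:6])cc1.Cl[C:2]#[CH:9]`

Good morning, everyone. Look at the two reacting molecules and start with what stands on the atoms that react. The first molecule holds a chain of three atoms, C4, N7 and S6, drawn with a triple bond from C4 to N7, a formal plus on N7 and a formal minus on S6 at the end of the chain. That is a nitrile sulfide. C4 carries a benzene ring, and across that ring from C4 sits an ester group, an acetate bound through its oxygen. S6 carries nothing beyond N7. The second molecule is a small alkyne, with C2 and C9 joined by a triple bond: C2 bears a chlorine atom and C9 bears a hydrogen atom. Here is the whole change as drawn: `CC(=O)Oc1ccc([C:4]#[N+:7][S-:6])cc1.Cl[C:2]#[CH:9]>>CC(=O)Oc1ccc(-[c:4]2[n:7][s:6][cH:9][c:2]2Cl)cc1`.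

What happens to the two ends of the chain? Each meets one carbon of the alkyne. Which carbon goes to which end? Read it off the product: C4 is bonded to C2, the carbon with the chlorine, and S6 is bonded to C9, the carbon with the hydrogen. So two bonds form in this step, C4-C2 and S6-C9. And what do you get? The product carries a five-membered ring of three carbons, one nitrogen and one sulfur, with the nitrogen and the sulfur bonded directly to each other. The chlorine atom stays on its carbon, and the ester group stays on the benzene ring, outside the new ring. Neither triple bond of the reactants is drawn in the product.

How high is the barrier to this step? Energies are electronic, at B3LYP-D3(BJ)/def2-SVP; the barrier is counted from the complex of the two partners; each number in a solvent rests on single points at the gas-phase geometries and is set against the gas phase; 0.5 kcal/mol or less counts as about the same. For the joining of these two molecules, the calculation gives a barrier of 15.5 kcal/mol in the gas phase. With the conductor-like model, acetonitrile raises the barrier by 1.1 kcal/mol; toluene raises it by 0.5 kcal/mol: the second counts as about the same as in the gas phase. With SMD, acetonitrile raises the barrier by 0.7 kcal/mol; toluene raises it by 0.5 kcal/mol: the second counts as about the same as in the gas phase. For each solvent the two continuum models, the conductor-like one and SMD, give barriers within 0.5 kcal/mol of each other. Charges are IAO charges. The labelled atoms are C4, the carbon bearing the benzene ring, N7 and S6 of the chain, and C2 and C9 of the alkyne; C4-C2 and S6-C9 form, while C4-N7 and C2-C9, drawn triple in the reactants, become ring bonds in the product. At the transition state the labelled atoms bear about as much charge, signs aside, as at the reactant end of the path. Of every 100 steps computed alike whose labelled atoms bear about as much charge, signs aside, at the transition state, acetonitrile in the conductor-like model lowers the barrier in 46, leaves it about the same in 36 and raises it in 18: this step is one of the 18 with the higher barrier; in SMD acetonitrile raises this step's barrier.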